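In `Fc1ccc([C:1]([CH2:6][CH2:7][CH:5]=[CH2:9])=[CH2:8])cc1` the reacting atoms are six carbons in a chain: C8, C1, C6, C7, C5 and C9. C1 carries the para-fluorophenyl ring and is doubly bonded to the methylene end C8. C6 and C7 are the two saturated methylene carbons of the tether. C5 bears one hydrogen and is doubly bonded to the terminal methylene C9. The fluorine sits at the other end of the ring, opposite the carbon that is joined to C1.

Which bonds must change? The whole step is `Fc1ccc([C:1]([CH2:6][CH2:7][CH:5]=[CH2:9])=[CH2:8])cc1>>Fc1ccc([C:1](=[CH2:6])[CH2:8][CH2:9][CH:5]=[CH2:7])cc1`. C9-C8 forms between the two methylene ends, and C7-C6 breaks in the middle of the tether. C6-C1 rises to a double bond and C5-C7 rises to a double bond. C1-C8 drops to a single bond and C9-C5 drops to a single bond. Written without labels, the product `C=CCCC(=C)c1ccc(F)cc1` is the same molecule as the reactant. At the transition state the reacting atoms form a ring of six atoms, a chair.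

What would one expect from these structures alone? The forecaster reasoned that identical ends leave no energy difference between them, so that the transition state should lie at the midpoint of the path. It reasoned that the same degeneracy should make bond making and bond breaking synchronous, with neither bond leading. The forecaster pictured a direct descent from a single saddle point, so the path should have one stage. For the height, the forecaster thought that the aryl ring on C1 would stabilise the delocalised transition state, and it expected a barrier somewhat under that of an unsubstituted hydrocarbon of this kind.

Two conventions come ahead of the numbers. Throughout, energies are given in electronic energy at B3LYP-D3(BJ)/def2-SVP in the gas phase, unless something else is named, and a barrier is counted from the minimum at the reactant end of the path. Also, by bond order is meant the Wiberg bond order in the IAO basis.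

Where do the two methylene ends stand at the start of the stretch, and how does the tether bond look there? In the calculation, at 1% of the stretch of the path in which the bonds change the electronic energy at B3LYP-D3(BJ)/def2-SVP in the gas phase is 10.6 kcal/mol above the minimum at the reactant end of the path, with C9-C8 at 2.59 Å (bond order 0.06), C7-C6 at 1.58 Å (0.95).

The next thing to look at is the top of the profile, with the same two bonds side by side. There, at 51% of that stretch the energy is 30.2 kcal/mol, with C9-C8 at 1.79 Å (bond order 0.68), C7-C6 at 1.81 Å (0.66).

Where does the saddle point lie? The blind forecast that the transition state would be central holds: judged by how far the bond changes have come, the transition state is central.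

Do the two bonds change at one pace? On the sequence, the forecast that the two bonds would change together along the path does not hold: along the path C9-C8 changes before C7-C6.

How many stages does the path have? As to its shape, the forecast that the path would run in one stage holds: the path runs in one stage.

How high is the climb? The path's own top corresponds to a barrier of 30.2 kcal/mol in electronic energy above the minimum at the reactant end of the path at B3LYP-D3(BJ)/def2-SVP in the gas phase. On the same geometries the second level gives a barrier of 36.7 kcal/mol in electronic energy above the minimum at the reactant end of the path at ωB97M-V/def2-TZVP//B3LYP-D3(BJ)/def2-SVP in the gas phase. For the height, the blind forecast of 30.0 kcal/mol for the barrier in electronic energy above the minimum at the reactant end of the path at B3LYP-D3(BJ)/def2-SVP in the gas phase was 0.2 kcal/mol too low, which counts as a hit.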